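`CC(C)[C@@H:5]1[CH2:4][CH:9]=[N:6]1`

C4-C5 breaks, and it is the one bond in this reaction that is lost outright. C4-C9 rises to a double bond, N6-C5 rises to a double bond, and C9-N6 drops to a single bond. No pair of atoms that was unconnected in the reactant becomes bonded, and no hydrogen changes its place. With the labels on the reacting atoms, the whole reaction reads `CC(C)[C@@H:5]1[CH2:4][CH:9]=[N:6]1>>CC(C)/[CH:5]=[N:6]\[CH:9]=[CH2:4]`.

The reactant, `CC(C)[C@@H]1CC=N1`, is a four-membered ring of three carbon atoms and one nitrogen atom, with one double bond in the ring, between carbon and nitrogen. Its labelled form is `CC(C)[C@@H:5]1[CH2:4][CH:9]=[N:6]1`. Going round the ring, N6 is joined to C5 and C9. C5 is the saturated carbon on nitrogen; it carries one hydrogen and the isopropyl group, the only substituent on the ring, and the drawing fixes its configuration as a stereocentre. C4 is a methylene carbon between C5 and C9. C9 carries one hydrogen and no group.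

The product, `C=C/N=C\C(C)C`, is an isomer of the reactant and contains no ring. Its labelled form is `CC(C)/[CH:5]=[N:6]\[CH:9]=[CH2:4]`. Its backbone runs C4, C9, N6, C5, with the C9-N6 single bond standing between two double bonds. C4 is now a methylene end, with the two hydrogens it had in the ring. C9 keeps its hydrogen and is bonded to N6. The isopropyl group stays on C5, which also keeps its hydrogen. C5 now has three neighbours, and the stereocentre is gone. The product is drawn with the isopropyl group and C9 on the same side of the double bond at C5.

For this reaction's class there is a card, counted over 44 reactions that we computed ourselves; as drawn, each is a four-electron ring opening of a 1-azetine, and each has a path that joins its two ends; all of them are computed here along the path that forms the new carbon-nitrogen double bond in the (Z) form, and start from a 1-azetine with a group at position 4, the saturated carbon on nitrogen. A barrier counts from the minimum at the reactant end of the path; all energies are electronic, at ωB97M-V/def2-TZVP//B3LYP-D3(BJ)/def2-SVP in the gas phase. The card's barriers have a median of 39.2 kcal/mol; eight of ten lie between 35.7 kcal/mol and 42.9 kcal/mol. As an estimate for a member left out, the median of the others has a mean absolute error of 1.9 kcal/mol; for 68% of the members it lies within two kcal/mol. Left out in its turn, this reaction is given 39.2 kcal/mol. Calculated, the barrier is 40.2 kcal/mol. Against the card's middle eight tenths this barrier lies inside the span. At 1.0 kcal/mol too low, the estimate's miss is smaller than the card's mean error of 1.9 kcal/mol. At the saddle point, for C4-C5 the card's middle eight tenths run from 2.13 Å to 2.17 Å, the card's estimate is 2.16 Å, the calculated length 2.16 Å. The saddle point is central, judged by how far the bond changes have come.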